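`C[S@@:9](=[O:2])[CH2:8][CH2:7]c1cccc(C#N)c1>>C[S:9][OH:2].N#Cc1cccc([CH:7]=[CH2:8])c1`

`COc1ccccc1[CH2:7][CH2:8][S@@:9](C)=[O:2]>>COc1ccccc1[CH:7]=[CH2:8].C[S:9][OH:2]`

Read from left to right, both reactions drawn here are of one class: each is a sulfoxide syn elimination.

The single change between the two structures is the aryl group on C7: a benzene ring with a cyano group in the 3-cyanophenyl member, a benzene ring with a methoxy group in the 2-methoxyphenyl member. C7 is an atom that loses a bond, so the changed ring sits directly on a reacting atom. Within that ring, the cyano group stands meta to the ring carbon bonded to C7, and the methoxy group stands ortho to it. The rest of the molecule is the same in both. Each starting material is a methyl sulfoxide: S9 carries a methyl group and the oxygen O2, and a two-carbon chain, C8 then C7, runs from sulfur to the ring. In both reactions the sulfoxide oxygen picks up a hydrogen from the carbon next to the ring: the H7-O2 bond forms, the H7-C7 bond breaks, and the C8-S9 bond breaks. C7-C8 rises to a double bond, and S9-O2 drops to a single bond. Each reaction gives two products. One is methanesulfenic acid, with S9 bonded to O2 and H7 on that oxygen. The other is a styrene that keeps the member's ring, with C7 and C8 as its vinyl carbons.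

One set of geometries, from B3LYP-D3(BJ)/def2-SVP, serves both levels; the zero of both barriers is the reactant at its lowest located minimum; two barriers that lie 1.0 kcal/mol or less apart count as too close to call; the kind of energy and the medium stay the same throughout: electronic energy, in the gas phase.

At M06-2X/def2-TZVP one finds a barrier of 32.1 kcal/mol for the 3-cyanophenyl member and of 34.7 kcal/mol for the 2-methoxyphenyl member: the two lie 2.6 kcal/mol apart, and the 3-cyanophenyl member has the lower barrier.

The 3-cyanophenyl member comes to a barrier of 33.8 kcal/mol at ωB97M-V/def2-TZVP, the 2-methoxyphenyl member to one of 36.6 kcal/mol; between the two lies a gap of 2.8 kcal/mol, the 3-cyanophenyl member being the lower.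

Between M06-2X/def2-TZVP and ωB97M-V/def2-TZVP the two barriers move by +1.7 kcal/mol (the 3-cyanophenyl member) and +1.9 kcal/mol (the 2-methoxyphenyl member); the gap, the 2-methoxyphenyl member's barrier less the 3-cyanophenyl member's, goes from +2.6 kcal/mol to +2.8 kcal/mol: a move of 0.2 kcal/mol.

Across 72 counted pairs of 66 reactions in this class, the median size of a barrier's move is 1.7 kcal/mol, that of a gap's move 0.1 kcal/mol; 0.4 kcal/mol or less is the move of eight gaps in ten; 55 of the pairs have a gap that is called at M06-2X/def2-TZVP: at ωB97M-V/def2-TZVP the order is kept in 55 of these, turned round in none and too close to call in none; this pair is among those counted.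

When a further pair of the class is taken up, the gap at ωB97M-V/def2-TZVP is estimated as the gap at M06-2X/def2-TZVP, plus or minus 0.4 kcal/mol in eight cases of ten; a barrier by itself moves by 1.7 kcal/mol in the median, at least twice as far as a gap (0.1 kcal/mol); how true either level is lies outside these numbers.

Here the gap moves by 0.2 kcal/mol, which is within the allowance of 0.4 kcal/mol; and the order stands: the lower barrier is the 3-cyanophenyl member's at M06-2X/def2-TZVP and at ωB97M-V/def2-TZVP.

How often such an estimate holds was counted on some computed cases of the class; for further cases it may hold less often.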